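`c1c(ccc(c1)OC[C@@H]1O[C@H:4]([c:7]2[cH:8]cc(Cl)cc2)[N:2]([CH2:1]1)[C:5]([CH3:3])=[O:6])Cl`

A: Beside C5-N2 sit the methyl C3 and the oxygen O6 on the carbon end, and the ring methylene C1 and the ring carbon C4 on the nitrogen end. The drawing reads `c1c(ccc(c1)OC[C@@H]1O[C@H:4]([c:7]2[cH:8]cc(Cl)cc2)[N:2]([CH2:1]1)[C:5]([CH3:3])=[O:6])Cl`. N2 belongs to a five-membered ring that also holds a ring oxygen and a carbon bearing a chlorophenoxymethyl arm, and C4 carries a chlorophenyl ring through C7, with C8 as a neighbour of C7 in that ring.

B: What kind of motion is this?

A: No bond forms or breaks: this is a rotation around the carbon-nitrogen bond of a tertiary amide.

B: Which neighbour holds which side of O6?

A: The side of O6 is held by C4 before the turn and by C1 after the turn.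

B: Where do the figures come from?

A: OrbMol v2 (a neural network potential) provided energies and coordinates.

B: Before we read them, how did the blind forecast run?

A: The forecaster began from the amide bond, whose partial double-bond character meant that the barrier mainly reflected the lost overlap between the nitrogen lone pair and the carbonyl. Before the turn, O6 faced the crowded carbon C4 while the methyl C3 lay beside the unhindered C1, and that rotamer seemed the more comfortable, with the form after the turn, methyl against the aryl-bearing carbon, a little above it. A plain tertiary acetamide served as the reference, and three features seemed to pull the barrier below it: the ring oxygen on C4 withdrew electron density from N2, the five-membered ring let the nitrogen pyramidalize at the saddle point, and the aryl group strained the planar form, which twisting partly relieved. Against these stood the extra comfort of the starting rotamer and the passage of the methyl past the ring substituents. Still, with the acetyl plane roughly perpendicular to the ring at the saddle point, the aryl group could be avoided, and the forecaster settled a little below the reference. For the axis, the lost double-bond character pointed to a stretch toward a single bond to a pyramidal nitrogen. The forecaster made that bond slightly long, as the nitrogen was a poor donor and crowded.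

B: What came out for the energy?

A: Gas-phase electronic energy is meant, counted from the starting form, if nothing else is said. The computation returns a 16.6 kcal/mol barrier in electronic energy. The path was traced from a single starting conformer. For the barrier in electronic energy the guess was 15.5 kcal/mol, 1.1 kcal/mol too low. The same climb carries a free energy barrier of 16.6 kcal/mol at 298 K (low modes treated after Grimme). End minus start comes to -0.8 kcal/mol in electronic energy, and the two count as level. In free energy at 298 K the end lies at -1.2 kcal/mol against the start. At this level of theory, the guess that the end would lie a little above the start does not hold.

B: What was that source taught to follow?

A: The potential was built to copy ωB97M-V with def2-TZVPD.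

B: And the axis itself?

A: C5-N2 runs from 1.36 Å through 1.45 Å at the saddle to 1.36 Å. For the axis at the saddle point the guess, 1.45 Å, equals what was computed. C5-O6 runs from 1.22 Å before the turn to 1.20 Å in the transition state and to 1.22 Å after the turn. C5-C3 passes from 1.51 Å through 1.50 Å in the transition state to 1.51 Å.

B: What happens around N2?

A: The total of the bond angles around N2 reads about 330° at the transition state, against 358° before the turn and 360° after the turn. At the transition state both groups on N2 lean toward O6, one on each face of the carbonyl plane. The torsion angle O6-C5-N2-C1 moves from about -165° before the turn to 68° in the transition state and to about 0° after the turn. The torsion angle O6-C5-N2-C4 reads -51° in the transition structure, against about -5° before the turn and about 180° after the turn.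

B: Does the chlorophenyl ring take part?

A: A turn about C4-C7 comes with the motion. The torsion angle N2-C4-C7-C8 passes from about 70° before the turn to 99° at the transition state and to about 35° after the turn.

B: Is there another route for the bond?

A: Only one of the two ways over the top was calculated.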